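How far does the barrier of this step depend on the kind of calculation, and what do I allow for on the next step of its kind?

Start with what sits on the reacting atoms in the drawing: `[CH3:8][OH:7].Fc1ccccc1[N:1]=[CH2:6]>>[CH2:8]=[O:7].Fc1ccccc1[NH:1][CH3:6]`. As drawn, from left to right, this step is an uncatalysed transfer of two hydrogens from an alcohol to an imine.

Take the alcohol `[CH3:8][OH:7]` from its two reacting ends. C8 carries O7, H8 and two further hydrogens, and O7 carries H7 beside its bond to C8. In the imine `[CH2:6]=[N:1]c1ccccc1F`, C6 is a methylene end, with two hydrogens and a double bond to N1. N1 bears no hydrogen, and its remaining substituent is an aryl group. That group is a benzene ring of six carbons with a fluorine ortho to its point of attachment. No formal charge stands on any atom, and the drawing holds no third molecule.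

Now read across the arrow. O7-H7 breaks and H7-N1 forms, which carries H7 from oxygen to nitrogen. H8-C8 breaks and H8-C6 forms, which carries H8 from one carbon to the other. The reacting atoms thus pair up by the hydrogens they exchange: O7 with N1 through H7, and C8 with C6 through H8. C8-O7 rises to a double bond. C6-N1 drops to a single bond. The ring and its fluorine appear in none of these changes.

New on the right are the carbonyl group of formaldehyde, `C=O`, and, in the amine `[CH3:6][NH:1]c1ccccc1F`, a methyl group at C6 and a hydrogen on N1.

On geometries from B3LYP-D3(BJ)/def2-SVP throughout: electronic energies in the gas phase, with barriers from the separated molecules. This step's barrier reads 21.6 kcal/mol at B3LYP/def2-SVP and 16.8 kcal/mol at B3LYP-D3(BJ)/def2-SVP, a move by -4.8 kcal/mol. The class's own record, 92 steps computed alike: a median move of -6.3 kcal/mol, eight of ten from -7.8 kcal/mol to -5.1 kcal/mol: this step lies over the upper end of that span. Add the class's median to a barrier at B3LYP/def2-SVP: in eight of ten or more of these steps the sum lay within 1.5 kcal/mol of the barrier at B3LYP-D3(BJ)/def2-SVP; on a next step of the class allow for as much. For this step too the sum came within the allowance: 15.3 kcal/mol, 1.5 kcal/mol from its barrier at B3LYP-D3(BJ)/def2-SVP; that allowance is the span's longer side: a step can lie beyond the nearer end of the span and within the allowance; taken as it is, the barrier at B3LYP/def2-SVP misses that at B3LYP-D3(BJ)/def2-SVP by 4.8 kcal/mol; this step is one of the 92 steps counted. On the same geometries the more reliable ωB97M-V/def2-TZVP gives this step a barrier of 28.1 kcal/mol.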